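`O=[C:6]([CH:4]=[N+:7]=[N-:5])[CH2:3]CC1CCC1`

Notes to self on this diazoketone. In the drawn reactant C4 carries one hydrogen and the diazo group, with N7 as the positive nitrogen bound to C4 and N5 as the negative end. C4 sits next to the carbonyl carbon C6. C6 also bears C3, a methylene that starts a chain of two methylene groups ending in a four-membered ring.

The reaction as drawn: `O=[C:6]([CH:4]=[N+:7]=[N-:5])[CH2:3]CC1CCC1>>[N:5]#[N:7].O=[C:6]=[CH:4][CH2:3]CC1CCC1`.

As drawn, from left to right, this step is a Wolff rearrangement.

Reading the two sides against each other, C4-N7 breaks, N5-N7 rises to a triple bond, and N5 and N7 leave as dinitrogen. C3-C6 breaks, C3-C4 forms, and C6-C4 rises to a double bond, so the product is a ketene.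

The forecaster reasoned that a primary alkyl carbon would migrate less readily than hydrogen or aryl. It reasoned that the diazo group was already polarized toward losing dinitrogen. The forecaster mistakenly thought the carbonyl would stabilize the developing electron deficiency at C4, though a carbonyl is an acceptor and stabilizes negative charge there. The distant ring should behave as an ordinary alkyl substituent. The forecaster mistakenly assumed that the shift needed the carbonyl oxygen and the diazo group roughly anti, whereas a concerted Wolff shift favors them syn, with the migrating carbon anti to the leaving dinitrogen. It assumed the lowest minimum to be the syn rotamer, and, believing the anti one was needed, it expected that to add to the barrier. The forecaster expected the release of dinitrogen to make the step clearly exothermic. It also reasoned that a ketene would be less stable than a normal carbonyl, and that should temper the gain.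

Now the height of the saddle point. What follows is electronic energy at ωB97M-V/def2-TZVP on geometries from B3LYP-D3(BJ)/def2-SVP in the gas phase wherever nothing else is named, with each barrier counted from the reactant at its lowest located minimum.

The climb comes out as a 33.4 kcal/mol barrier in electronic energy above the reactant at its lowest located minimum at ωB97M-V/def2-TZVP//B3LYP-D3(BJ)/def2-SVP in the gas phase. The blind forecast of 30.0 kcal/mol for the barrier in electronic energy above the reactant at its lowest located minimum at ωB97M-V/def2-TZVP//B3LYP-D3(BJ)/def2-SVP in the gas phase lies 3.4 kcal/mol under the calculated value.

Next, the same saddle point in the other kinds of energy, one at a time. The first correction brings a 29.8 kcal/mol barrier in electronic energy with zero-point energy above the reactant at its lowest located minimum at ωB97M-V/def2-TZVP//B3LYP-D3(BJ)/def2-SVP in the gas phase. Next in line stands a 30.5 kcal/mol barrier in enthalpy above the reactant at its lowest located minimum at ωB97M-V/def2-TZVP//B3LYP-D3(BJ)/def2-SVP in the gas phase.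

The free energy of activation is the difference in Gibbs free energy between the saddle point and the reactant, the quantity that enters the rate of the step.

For this step the calculation arrives at a 28.6 kcal/mol barrier in free energy (harmonic, 1 atm) above the reactant at its lowest located minimum at ωB97M-V/def2-TZVP//B3LYP-D3(BJ)/def2-SVP in the gas phase. Refining the vibrations brings a 29.0 kcal/mol barrier in free energy (low modes after Grimme, 1 atm) above the reactant at its lowest located minimum at ωB97M-V/def2-TZVP//B3LYP-D3(BJ)/def2-SVP in the gas phase. One change remains, the standard state. Here the calculation has a 28.6 kcal/mol barrier in free energy (harmonic, 1 M) above the reactant at its lowest located minimum at ωB97M-V/def2-TZVP//B3LYP-D3(BJ)/def2-SVP in the gas phase, and beside it a 29.0 kcal/mol barrier in free energy (low modes after Grimme, 1 M) above the reactant at its lowest located minimum at ωB97M-V/def2-TZVP//B3LYP-D3(BJ)/def2-SVP in the gas phase.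

Last question: where does the step lead? The path ends at a -32.6 kcal/mol reaction energy in electronic energy between the minima at the two ends of the path at ωB97M-V/def2-TZVP//B3LYP-D3(BJ)/def2-SVP in the gas phase. Beside it stands a -22.2 kcal/mol reaction energy in electronic energy between the minima at the two ends of the path at B3LYP-D3(BJ)/def2-SVP in the gas phase. The third figure for the products is a -32.3 kcal/mol reaction energy in electronic energy between the separate, relaxed molecules of the two sides at ωB97M-V/def2-TZVP//B3LYP-D3(BJ)/def2-SVP in the gas phase. The blind forecast of -25.0 kcal/mol for the reaction energy in electronic energy between the separate, relaxed molecules of the two sides at ωB97M-V/def2-TZVP//B3LYP-D3(BJ)/def2-SVP in the gas phase lies 7.3 kcal/mol over the calculated value.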